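The bonds first, on this step between a ruthenium hydride catalyst and a ketone: `CC1=C(/C=C(/CC[C:3](C)=[O:6])C(C)C)C(=O)CC1.[RuH:5]<-1<-2<-3<-4<-5<-6([N](S(=O)(=O)c7ccc(cc7)C)CC[NH2:4]1)<-[cH]1[cH]2[c]3(C)[cH]4[cH]6[c]51C(C)C>>CC1=C(/C=C(/CC[C@@H:3](C)[OH:6])C(C)C)C(=O)CC1.[Ru:5]<-1<-2<-3<-4<-56(<-[c]7([cH]1[cH]5[c]4([cH]3[cH]72)C)C(C)C)[NH:4]CC[N]6S(c1ccc(C)cc1)(=O)=O`. As drawn, C3-H5 and O6-H4 form while Ru5-H5 and N4-H4 break. The step is a transfer of two hydrogens, one from ruthenium and one from nitrogen, to a carbonyl group. Arrows in the drawing mark atoms through which ligands lend electrons to the metal, and arrows from neighbouring carbons stand together for one side-on hold. Energies and geometries are those of OrbMol v2, a neural network potential.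

Now read the metal. In the starting complex Ru5 bears cymene and a tosylated ethylenediamine. The diamine and Ru5 form a five-membered ring, with the tosylated nitrogen bound as an amide and N4 as an amine. H5 sits on Ru5 as the hydride, and N4 carries H4 and one further hydrogen. The ketone partner has a methyl group on C3, and its carbonyl, C3 to O6, lies at the end of a chain. That chain hangs from an alkene bearing an isopropyl group, and the alkene leads to a five-membered ring that holds a second carbonyl and a ring alkene. In the final form C3 is a secondary alcohol carbon holding the former H5, with O6 holding the former H4. The metal keeps cymene and the diamine, and N4 keeps its one remaining hydrogen.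

The drawing leaves some things open. Do the partners drift apart at either end of the step? At the start and at the end the two drawn molecules make up one complex. What does the geometry look like at the top of the barrier? Ru5-H5 measures 1.95 Å at the top of the barrier, and C3-H5 is 1.22 Å at the top of the barrier. At the top of the barrier N4-H4 reads 1.18 Å, and O6-H4 is 1.31 Å at the top of the barrier. O6-C3 comes to 1.33 Å at the top of the barrier, and Ru5-N4 is 2.08 Å at the top of the barrier. The angle Ru5-H5-C3 measures 146° at the top of the barrier, and the angle N4-H4-O6 measures 168° at the top of the barrier.

Do the hydrogens travel in one motion, or does the hydride go first? At the transition state the hydride lies nearer to carbon than to the metal but still bridges both, and the proton is on the move. A stop on the way, at an ion pair in which only the hydride has moved, is not ruled out by this method, and it would mean a second saddle point. What about the geometry in the starting form and in the final form? No bond lengths are given for the start and the end, as too few were checked.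

Now the energies. OrbMol v2 was fitted to ωB97M-V/def2-TZVPD, and a small network trained at that level on similar steps corrected the electronic energies. Electronic energies hold no zero-point energy, while a hydrogen moves in this step. Barriers are counted from the first minimum, in gas-phase electronic energy. The step takes a climb of 17.0 kcal/mol to the saddle point. The start is one located arrangement of the partners, in one conformer, which need not be the lowest. The second minimum sits 3.7 kcal/mol above the first, which leaves a return barrier of 13.3 kcal/mol.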